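How high is the barrier for carrying the thiophene ring from boron over to palladium? The answer begins with the drawing, which gives the whole step: `[Pd+:4](<-[P:2](C(C)C)(C(C)C)C(C)C)([c:1]1nc(SCC(O)=O)nc(Nc2cc3c(cc2)nccc3)c1)<-[OH:6][B-:5](O)([c:3]1sccc1)O>>[Pd:4](<-[OH:6][B:5](O)O)([c:3]1cccs1)(<-[P:2](C(C)C)(C(C)C)C(C)C)[c:1]1nc(SCC(O)=O)nc(c1)Nc1cc2cccnc2cc1`

As drawn, the step is a transmetalation from a bound boronate. Pd4-C3 forms and C3-B5 breaks. The structures and energies were taken from OrbMol v2, which is a neural network potential.

Reading the start form atom by atom, Pd4 holds C1, a ring carbon of a pyrimidine. That pyrimidine also carries a sulfur arm ending in a carboxylic acid, and an amine nitrogen leading on to a quinoline. Pd4 carries triisopropylphosphine through P2. The arrow from O6 marks a hydroxyl oxygen giving both electrons to Pd4. O6 sits on B5, which also holds further hydroxyl groups and C3, the thiophene carbon next to sulfur. The thiophene ring is the group that moves. The drawing puts a positive charge on Pd4 and a negative charge on B5 at the start, and neither charge at the end. The end form keeps O6 on Pd4, now on a boron holding hydroxyl groups alone. The potential aims to copy ωB97M-V in def2-TZVPD.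

The drawing leaves the shape open. Where is C3 before the step begins? C3 already touches Pd4 at the start, though the drawing shows no bond between the two. How do the atoms around the metal sit at the top of the step? At the transition state the four atoms on Pd4 pair off, C3 across from P2 and O6 across from C1. How far does the carbon travel between palladium and boron? Pd4-C3 is 2.39 Å in the first minimum, 2.13 Å at the saddle and 2.04 Å in the second minimum. In the first minimum C3-B5 is 1.65 Å, at the transition state 2.07 Å. What happens at boron as it lets go of C3? The sum of the three oxygen-boron-oxygen angles at B5 goes from 331° in the first minimum to 346° at the saddle point and to 360° in the second minimum. B5-O6 comes to 1.47 Å at the transition state, against 1.54 Å in the first minimum and 1.40 Å in the second minimum. Do the other atoms on the metal stay in place? Pd4-O6 moves from 2.15 Å in the first minimum to 2.17 Å in the transition state. Pd4-P2 is 2.32 Å in the transition structure, against 2.27 Å in the first minimum and 2.38 Å in the second minimum.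

Now the energies can be read, and the opening question answered. Barriers start from the starting form, in gas-phase electronic energy, where nothing else is named. This step has a barrier of 11.3 kcal/mol in electronic energy. The path started from one initial conformer. Thermal corrections then give a barrier of 10.8 kcal/mol in free energy at 298 K, low modes treated after Grimme. The step ends 6.8 kcal/mol below its start in electronic energy. In free energy at 298 K, end minus start is -7.0 kcal/mol. The profile also holds a return barrier of 18.1 kcal/mol in electronic energy. One limit belongs in the answer as well. Only this step of the coupling was computed, starting from the bound boronate.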